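Look at the step as drawn: `FC(F)(F)c1ccc([N:4]=[N+:7]=[N-:6])cc1.C/[CH:1]=[CH:8]/[N+](=O)[O-]>>C[C@H:1]1[N:4](c2ccc(C(F)(F)F)cc2)[N:7]=[N:6][C@@H:8]1[N+](=O)[O-]`. Which bonds have to be made, and which broken? Two bonds form, N4-C1 and N6-C8, and C1-C8 and N4-N7 each drop to a single bond. What breaks? Nothing that the drawing marks: no atom leaves, and every atom of both molecules ends up in the one product.

Now take the molecules one at a time. One is `FC(F)(F)c1ccc([N:4]=[N+:7]=[N-:6])cc1`: a benzene ring that carries an azide group at one position and a trifluoromethyl group at the position opposite. Can you read the azide off the drawing? It is a chain of three nitrogens: N4 is bonded to the ring, N7 stands in the middle with a formal plus charge, and N6 is the terminal atom with a formal minus charge. The other is `C/[CH:1]=[CH:8]/[N+](=O)[O-]`, an alkene drawn trans, with a methyl group on C1 and a nitro group on C8. And the product? It is `C[C@H:1]1[N:4](c2ccc(C(F)(F)F)cc2)[N:7]=[N:6][C@@H:8]1[N+](=O)[O-]`, with a ring of five atoms: three nitrogens in a row and two carbons.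

The step drawn here, read from left to right, is a 1,3-dipolar cycloaddition of an azide to an alkene.

What does each reacting atom bear? Start with the azide. N4 holds the aryl ring, and that ring stays on N4 in the product, where N4 has three bonds: to the ring, to N7 and to C1. N6 bears no substituent at all, and in the product it is bonded to N7 and to C8. The formal charges on N7 and N6 are gone in the product.

Now the alkene. C1 bears the methyl group and one hydrogen, and C8 bears the nitro group and one hydrogen. Which carbon goes to which nitrogen? The methyl-bearing carbon C1 ends up on N4, next to the aryl ring, and the nitro-bearing carbon C8 ends up on the terminal nitrogen N6. In the product C1 and C8 are neighbours in the ring, each with its hydrogen and its group kept, and both are stereocentres as drawn. The nitro group keeps its own formal charges. The trifluoromethyl group stands on the aryl ring, away from the reacting atoms, and it is carried through unchanged.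

A bond's progress is the share made of its change in Wiberg bond order from end to end of the path; the energies, electronic, in the gas phase, at B3LYP-D3(BJ)/def2-SVP, count from the complex of the two partners. The barrier comes to 24.0 kcal/mol, the reaction energy to -13.3 kcal/mol. The saddle point in numbers: N4-C1 2.09 Å (bond order 0.35) and N6-C8 2.17 Å (bond order 0.34). On the mean the two forming bonds have come 36% of their way at the saddle point; the 434 steps of its class computed alike show a median of 35%, eight of ten between 26% and 39%: this step lies inside that span. These steps split at their median reaction energy, -21.0 kcal/mol: the more downhill half has its saddle points at a median of 34%, the other half at 37%: in this class the bonds have come less far at the saddle points of the more downhill steps; this step is of the less downhill half. Its class beside two others computed alike, in the order of their median reaction energies; each gives that median and the median of how far the bonds have come at the saddle points: a 1,3-dipolar cycloaddition of an azomethine ylide to an alkyne, 123 steps: -67.2 kcal/mol, 21%; this step's class, 434 steps: -21.0 kcal/mol, 35%; a [2+2] cycloreversion of a cyclobutanone to a ketene and an alkene, 32 steps: +22.7 kcal/mol, 52%. On a next step of this step's class allow for 9 points to either side of the class's median: eight of ten or more of its steps lie within that; less far the more downhill that next step is.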